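In `CC(=O)c1cccc([C:9]#[N+:1][S-:5])c1.Br[C:8]#[CH:3]>>CC(=O)c1cccc(-[c:9]2[n:1][s:5][cH:3][c:8]2Br)c1`, the atom C9 of the first reactant carries a benzene ring, and an acetyl group stands on that ring in the meta position relative to C9. The acetyl group is attached to no reacting atom: the ring lies between it and C9. C9 is joined by a triple bond to N1, which bears a formal positive charge, and N1 is bonded to S5, which bears a formal negative charge. The three atoms C9, N1 and S5 thus make up an unbranched chain, with the two formal charges on the neighbouring atoms N1 and S5.

The second reactant, `[CH:3]#[C:8]Br`, is a two-carbon alkyne. C8 carries bromine, C3 carries hydrogen, and a triple bond joins the two. Bromine therefore stands directly on a reacting atom, and hydrogen is the one substituent on the other.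

The product, `CC(=O)c1cccc(-[c:9]2[n:1][s:5][cH:3][c:8]2Br)c1`, shows how these ends connect. Its five-membered ring runs from C9 through N1, S5, C3 and C8 and back to C9. Read from the drawing, C9-C8 forms and S5-C3 forms, so the chain of three atoms and the two alkyne carbons close one ring. Two bonds form and none is drawn as broken. The carbon that bears bromine ends up bonded to the carbon that bears the benzene ring, so these two substituents occupy adjacent ring positions. The carbon that bears hydrogen ends up bonded to sulfur. N1 and S5 carry no substituent in the product, and the product as drawn bears no formal charges. The acetyl group and the benzene ring are drawn the same on both sides of the arrow.

How high is the barrier on the way to this ring? Energies are electronic, at B3LYP-D3(BJ)/def2-SVP; the barrier is counted from the complex of the two partners; each number in a solvent rests on single points at the gas-phase geometries and is set against the gas phase; 0.5 kcal/mol or less counts as about the same. The calculation finds a barrier of 15.4 kcal/mol in the gas phase. Acetonitrile raises the barrier by 0.4 kcal/mol in the conductor-like model and lowers it by 0.2 kcal/mol in SMD: both count as about the same as in the gas phase. Toluene raises the barrier by 0.1 kcal/mol in the conductor-like model and leaves it unchanged to the tenth of a kcal/mol in SMD: both count as about the same as in the gas phase. Between the two solvents in the conductor-like model the barrier differs by 0.3 kcal/mol, which counts as about the same. The charges are IAO charges. The labelled atoms are C9, N1 and S5 of the first reactant and C8 and C3 of the second; C9-C8 and S5-C3 form, and the bond order goes down at C9-N1 and C8-C3. Signs aside, the labelled atoms bear about as much charge at the transition state as at the reactant end of the path. Of every 100 steps computed alike whose labelled atoms bear about as much charge, signs aside, at the transition state, acetonitrile in the conductor-like model lowers the barrier in 46, leaves it about the same in 36 and raises it in 18: this step is one of the 36 with about the same barrier; in SMD acetonitrile leaves this step's barrier about the same.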